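Start with the bonds that have to be made and broken, as labelled in `C[CH:9]=[C:6]=O.CC[CH:4]=[O:2]>>CC[C@@H:4]1[C@H:9](C)[C:6](=O)[O:2]1`. As drawn, from left to right, this step is a [2+2] cycloaddition of a ketene with a carbonyl compound to a beta-lactone.

Two bonds form, C9-C4 and C6-O2. C9-C6 drops to a single bond, and C4-O2 drops to a single bond. Neither of those two breaks: the atoms of each pair stay joined. On the left-hand side stands methylketene. C9 is its carbon with a methyl group and one hydrogen, double-bonded to C6. C6 has just two neighbours, C9 and an unlabelled oxygen, with a double bond to each. That oxygen is on no list of changes, and its double bond to C6 is still there in the product as drawn. Also on the left-hand side stands propanal, an aldehyde. C4 is its carbonyl carbon, with an ethyl group and one hydrogen, and O2 is its carbonyl oxygen, with C4 as its one neighbour. The methyl group, the ethyl group and both hydrogens on the reacting carbons stay on the atoms that brought them.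

What is new in the product is a four-membered ring of C4, C9, C6 and O2, closed by the two new bonds. C6 is now a lactone carbonyl carbon with O2 in the ring. Neither starting molecule has a stereocentre as drawn. The product as drawn has two, C4 and C9, each with its configuration written out.

Barriers from the separated molecules, in electronic energy, in the gas phase, on geometries optimised at B3LYP-D3(BJ)/def2-SVP. At B3LYP-D3(BJ)/def2-SVP this step's barrier is 20.3 kcal/mol, at B3LYP-D3(BJ)/def2-TZVP 22.9 kcal/mol: a move by +2.6 kcal/mol. Its class, 357 steps computed alike, has a median of +3.0 kcal/mol for that change, with eight of ten from +2.2 kcal/mol to +4.1 kcal/mol: this step lies inside that span. Add the class's median to a barrier at B3LYP-D3(BJ)/def2-SVP: in eight of ten or more of these steps the sum lay within 1.1 kcal/mol of the barrier at B3LYP-D3(BJ)/def2-TZVP; on a next step of the class allow for as much. On this step itself 20.3 kcal/mol with the median added gives 23.3 kcal/mol, 0.4 kcal/mol from the 22.9 kcal/mol at B3LYP-D3(BJ)/def2-TZVP: within that allowance.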